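In `C[CH2:6][OH:1].CC/[CH:9]=[N:2]/C>>C[CH:6]=[O:1].CC[CH2:9][NH:2]C`, C6 carries a methyl group beside the hydroxyl oxygen O1, and it also carries H6, while O1 carries H1. On the other side, the imine carbon C9 carries an ethyl group and N2 carries a methyl group. The step drawn here, read from left to right, is an uncatalysed transfer of two hydrogens from an alcohol to an imine. The bonds H6-C9 and H1-N2 form, and the bonds H6-C6 and O1-H1 break. C6-O1 rises to a double bond, and C9-N2 drops to a single bond.

From the structures one would expect H6 to leave a weakly polarised saturated carbon as a hydride. The imine carbon should be a poor acceptor for it. The forecaster argued that neither the ethyl group nor the methyl group would offer conjugative help. It reasoned that the easy proton transfer from oxygen to nitrogen would be coupled to the slow hydride motion. That coupling should do little to ease the barrier. For the overall balance, the forecaster reasoned that oxidising the alcohol to the aldehyde would cost roughly what reducing the imine to the amine would return. The carbon-nitrogen pi bond was thought to be weaker than the carbonyl pi bond. The balance should therefore tip toward the products.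

Unless the sentence names something else, read every energy as electronic energy at ωB97M-V/def2-TZVP on geometries from B3LYP-D3(BJ)/def2-SVP in the gas phase and every barrier as measured from the separated molecules. The calculation finds a 29.0 kcal/mol barrier in electronic energy above the separated molecules at ωB97M-V/def2-TZVP//B3LYP-D3(BJ)/def2-SVP in the gas phase. The blind forecast of 42.0 kcal/mol for the barrier in electronic energy above the separated molecules at ωB97M-V/def2-TZVP//B3LYP-D3(BJ)/def2-SVP in the gas phase was 13.0 kcal/mol too high.

The same saddle point can be quoted in other kinds of energy. With zero-point energy included, the step has a 27.2 kcal/mol barrier in electronic energy with zero-point energy above the separated molecules at ωB97M-V/def2-TZVP//B3LYP-D3(BJ)/def2-SVP in the gas phase. Enthalpy gives a 26.5 kcal/mol barrier in enthalpy above the separated molecules at ωB97M-V/def2-TZVP//B3LYP-D3(BJ)/def2-SVP in the gas phase. The free energy of activation is the difference in Gibbs free energy between the transition state and the starting point of the count, and it is the quantity that enters the rate constant. The harmonic treatment gives a 39.2 kcal/mol barrier in free energy (harmonic, 1 atm) above the separated molecules at ωB97M-V/def2-TZVP//B3LYP-D3(BJ)/def2-SVP in the gas phase. Treating the low modes after Grimme gives a 39.6 kcal/mol barrier in free energy (low modes after Grimme, 1 atm) above the separated molecules at ωB97M-V/def2-TZVP//B3LYP-D3(BJ)/def2-SVP in the gas phase. The change of standard state then brings a 37.7 kcal/mol barrier in free energy (low modes after Grimme, 1 M) above the separated molecules at ωB97M-V/def2-TZVP//B3LYP-D3(BJ)/def2-SVP in the gas phase.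

The starting point of the count is a choice as well. A second count gives the step a 37.3 kcal/mol barrier in electronic energy above the complex of the two partners at ωB97M-V/def2-TZVP//B3LYP-D3(BJ)/def2-SVP in the gas phase. The corresponding free-energy count yields a 35.3 kcal/mol barrier in free energy (low modes after Grimme, 1 M) above the complex of the two partners at ωB97M-V/def2-TZVP//B3LYP-D3(BJ)/def2-SVP in the gas phase. Counted from the complex of the two partners the barrier in electronic energy at B3LYP-D3(BJ)/def2-SVP in the gas phase is 12.7 kcal/mol higher than counted from the separated molecules. The depth of the complex is no sharp number here: in a double-zeta basis close partners borrow each other's basis functions, and that lowers both the complex and the transition state by a few kcal/mol against the separated molecules.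

The step leads to the aldehyde and the amine. The reaction has a reaction energy of -3.8 kcal/mol in electronic energy between the separate, relaxed molecules of the two sides at ωB97M-V/def2-TZVP//B3LYP-D3(BJ)/def2-SVP in the gas phase. The blind forecast of -4.0 kcal/mol for the reaction energy in electronic energy between the separate, relaxed molecules of the two sides at ωB97M-V/def2-TZVP//B3LYP-D3(BJ)/def2-SVP in the gas phase was 0.2 kcal/mol too low, which counts as a hit. The path has a reaction energy of 0.4 kcal/mol in electronic energy between the minima at the two ends of the path at ωB97M-V/def2-TZVP//B3LYP-D3(BJ)/def2-SVP in the gas phase.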